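`CCOC(=O)C[c:8]1[n:5][n:6][n:9](C)[n:1]1`

Which of the bonds C8-N5, N9-N6, C8-N1 and N6-N5 are made and which are broken in `CCOC(=O)C[c:8]1[n:5][n:6][n:9](C)[n:1]1>>CCOC(=O)C[C:8]#[N+:1][N-:9]C.[N:5]#[N:6]`?

As drawn, from left to right, this step is a loss of dinitrogen from a 2,5-disubstituted tetrazole to a nitrile imine.

What is the starting molecule? It is `CCOC(=O)C[c:8]1[n:5][n:6][n:9](C)[n:1]1`, a five-membered ring of one carbon and four nitrogens. Going round the ring from the carbon, the atoms run C8, N5, N6, N9, N1, and N1 is bonded to C8 again. The molecule as drawn carries no formal charges.

What sits on the ring? There are two substituents, one on C8 and one on N9. N9 carries a methyl group. C8 carries a methylene group, and that methylene group is joined to the carbonyl carbon of an ethyl ester. N5, N6 and N1 carry no substituent. The ester group is one methylene group away from the ring, and none of its bonds stands among the four that change.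

Which bonds break? There are two, and both lie in the ring: C8-N5 breaks and N9-N6 breaks. N5 and N6 are the two ring atoms between these breaks, so this pair leaves the ring as one unit. No bond forms between atoms that were apart in the reactant. C8-N1 and N6-N5 are ring bonds from the start, and each is drawn as a triple bond on the product side.

What stands on the right? There are two molecules, and the ring is gone. `[N:5]#[N:6]` is dinitrogen, with N5 and N6 joined by the new triple bond. `CCOC(=O)C[C:8]#[N+:1][N-:9]C` is an open chain: C8 keeps the methylene group and has its triple bond to N1, N1 bears a formal positive charge, and N9, bonded to N1, bears a formal negative charge and the methyl group.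

Counted from the reactant at its lowest located minimum; in this class one molecule passes through the saddle point; all at B3LYP-D3(BJ)/def2-SVP in the gas phase, the geometries and harmonic frequencies too.

The energy that vibrations keep at absolute zero, the zero-point energy, differs between starting point and saddle point: that difference is added.

This reaction's barrier: 44.7 kcal/mol in electronic energy, 41.0 kcal/mol with zero-point energy; the correction is -3.7 kcal/mol.

197 reactions counted for the class: a median correction of -3.7 kcal/mol, four in five between -3.9 kcal/mol and -3.6 kcal/mol.

What to try on a further reaction of the class: take off 3.7 kcal/mol, allow a margin of 0.2 kcal/mol; at least four cases in five stayed inside that.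

Here: 41.0 kcal/mol with the median correction, 41.0 kcal/mol by the calculation: 0.0 kcal/mol apart, inside the margin.

How often such an estimate holds was counted on some computed cases of the class; for further cases it may hold less often.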